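How high is the barrier when the phthalimide oxyl meets this substrate, and how long are the changing bonds at the transition state?

Let us take it slowly and begin with the drawn structures: `O=C1CCCN1[CH2:7]C#CCn1cnc2ccccc21.O=C1c2ccccc2C(=O)[N:1]1[O:8]>>O=C1CCCN1[CH:7]C#CCn1cnc2ccccc21.O=C1c2ccccc2C(=O)[N:1]1[OH:8]`. The substrate holds a five-membered lactam ring. Its ring nitrogen bears C7, and C7 also bears the alkyne, H7 and one more hydrogen. The far end of the alkyne carries a methylene group bonded to a benzimidazole nitrogen. In the phthalimide oxyl, O8 sits on N1, and N1 stands between two carbonyl groups. In the products the former H7 sits on O8, and C7 keeps one hydrogen. Comparing the two sides, C7-H7 breaks and H7-O8 forms.

Read left to right, the step is a hydrogen atom transfer to the phthalimide N-oxyl radical.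

Let us hear the reasoning from the structures alone. The forecaster was shown the drawings, the bonds that change, the method and the questions, but no number. The forecaster reasoned that C7 should be an especially activated position. It expected the lactam nitrogen to stabilise the radical at C7 through its lone pair. It expected the alkyne to spread the spin as well. It thought that this double help should leave the C7-H7 bond weaker than the oxygen-hydrogen bond formed in the product. It expected charge flowing out of C7 into the oxyl to help at the transition state. The forecaster reasoned that the step would keep an intrinsic barrier because the oxygen radical would be stabilised and the transfer would need real reorganisation. It reasoned that lost zero-point energy would pull the barrier down. It assumed that tightening between the partners would add some back in free energy. It pictured a nearly symmetric transition state with H7 shared between C7 and O8. It expected the two distances to be close to each other.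

Now we can turn to the calculation. Gas-phase free energy (298 K and 1 atm, low modes treated after Grimme) is meant, counted from the complex of both partners. Both geometries and energies are those of a neural network potential, OrbMol v2. The potential mimics ωB97M-V/def2-TZVPD. Every electronic energy holds a correction from a small network taught on like steps at the potential's target DFT level.

On the height of the step, the calculation shows a 15.4 kcal/mol barrier. The blind forecast of 12.0 kcal/mol for the barrier lay 3.4 kcal/mol too low. The barrier is counted from one conformer and arrangement of the partners, and a lower one may exist.

Now the geometry around the oxygen radical. At N1 and O8, the optimised structures have N1-O8 at 1.25 Å in the path's first minimum, an N1-O8 distance of 1.31 Å at the saddle and an N1-O8 distance of 1.36 Å at the path's end.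

Next, look at the carbon-hydrogen bond at C7, where the calculation places a C7-H7 distance of 1.09 Å at the start of the path and a C7-H7 distance of 1.27 Å in the transition state. The forecast of 1.27 Å for C7-H7 proved right to the printed digit.

Finally, take the oxygen side, where the structures have H7-O8 measuring 0.97 Å at the product end of the path and an H7-O8 distance of 1.30 Å in the transition structure. The guess of 1.25 Å for H7-O8 lay 0.05 Å too short. Thermal terms were taken from the potential without the correction.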